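`[NH:5]=[NH:8].C/[N:1]=[CH:6]/c1ccncc1`

Trust nothing yet; begin with what is drawn. On the imine, a methyl group sits on N1, while C6 bears a pyridine ring and one hydrogen. In the other molecule, N5 and N8 each carry one hydrogen: H5 on N5 and H8 on N8. With labels, the step is `[NH:5]=[NH:8].C/[N:1]=[CH:6]/c1ccncc1>>C[NH:1][CH2:6]c1ccncc1.[N:5]#[N:8]`.

As drawn, from left to right, this step is a transfer of two hydrogens from cis-diimide to an imine.

The traffic runs as follows: H5 leaves N5 for C6, and H8 leaves N8 for N1. H5-C6 and H8-N1 form, H5-N5 and N8-H8 break, and C6-N1 drops to a single bond. N5-N8, drawn double on the left, stands triple on the right.

From these structures one would expect a strongly downhill step, and that should pull the transition state toward the early side. The forecaster reasoned that all four bonds would have to reorganise at once, and that this would keep the transition state central. The forecaster argued that N1, the more basic end, would take up H8 like a proton, and that N8-H8 should change before H5-C6. The forecaster judged that this unevenness would stay moderate, and that the path should run in one stage. The forecaster reasoned that two nitrogen-hydrogen bonds would have to be partly broken before the new bonds were well formed, and that this cost would fix the barrier.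

Now to the calculation, and each of those claims can be put to it in turn. The level is B3LYP-D3(BJ)/def2-SVP in the gas phase and the energies are given in electronic energy, unless something else is named; a barrier is counted from the complex of the two partners. By bond order is meant the Wiberg bond order in the IAO basis.

How far does H8 stand from N1, and H5 from C6? At 3% of the stretch of the path in which the bonds change the electronic energy at B3LYP-D3(BJ)/def2-SVP in the gas phase is 1.0 kcal/mol above the complex of the two partners, with H5-C6 at 1.96 Å (bond order 0.07), H8-N1 at 1.70 Å (0.14), H5-N5 at 1.07 Å (0.83), N8-H8 at 1.08 Å (0.78).

Where, then, does the transition state lie? The transition state comes at 36% of the stretch of the path in which the bonds change. The blind forecast that the transition state would be central does not hold: the four forming and breaking bonds have made 23% of their change in bond order at the transition state, on average: by that measure (under 40% early, over 60% late) it is early; where it lies on the way, in per cent of the stretch, is another measure.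

How high is this saddle? One answer is a barrier in electronic energy above the complex of the two partners at ωB97M-V/def2-TZVP//B3LYP-D3(BJ)/def2-SVP in the gas phase that comes to 8.2 kcal/mol. The path's own energies give a barrier in electronic energy above the complex of the two partners at B3LYP-D3(BJ)/def2-SVP in the gas phase that comes to 2.6 kcal/mol. The blind forecast of 23.0 kcal/mol for the barrier in electronic energy above the complex of the two partners at B3LYP-D3(BJ)/def2-SVP in the gas phase was 20.4 kcal/mol too high.

Does H5 let go of N5 while it binds to C6, or one after the other? Along the path H5-N5 and H5-C6 change together. On the sequence across the two hydrogens, the blind forecast that N8-H8 would change before H5-C6 along the path stays open: the calculation does not settle it. The forecast that the path would run in one stage holds: along the path the bonds change in one stage.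

And further on, what is left of H5-N5 and N8-H8? At 76% of the stretch of the path in which the bonds change the electronic energy at B3LYP-D3(BJ)/def2-SVP in the gas phase is 38.2 kcal/mol below the complex of the two partners, with H5-C6 at 1.12 Å (bond order 0.81), H8-N1 at 1.02 Å (0.82), H5-N5 at 1.71 Å (0.10), N8-H8 at 1.69 Å (0.09).

The point at 76% of that stretch is not the path's end: its energy stands 23.3 kcal/mol above the minimum at the product end of the path. The calculation arrives at a reaction energy of -61.5 kcal/mol in electronic energy between the minima at the two ends of the path at B3LYP-D3(BJ)/def2-SVP in the gas phase. For steps of this kind the more reliable ωB97M-V/def2-TZVP puts the reaction energy about 7 kcal/mol lower than B3LYP-D3(BJ)/def2-SVP does, which would make it about -68 kcal/mol for this step.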